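`n1[nH]c(C)c(c1-c1ccncc1)[C@@H:6]1[N:2]([C:1](=[O:3])[CH:4]=[CH2:5])[CH2:7]CC1`

I start with the rings. A pyridine ring is bonded to a pyrazole ring, and that pyrazole also carries a methyl group. The pyrazole carbon between those two substituents is bonded to C6 of a pyrrolidine ring. N2 sits in that ring, bonded to C6 and C7. N2 also carries C1, and C1 holds O3 and the vinyl group C4-C5.

`n1[nH]c(C)c(c1-c1ccncc1)[C@@H:6]1[N:2]([C:1](=[O:3])[CH:4]=[CH2:5])[CH2:7]CC1`

The moving part is C1-N2. No bond forms or breaks: this is a rotation about the carbon-nitrogen bond in a tertiary amide. I keep my eye on O3 and on the ring carbons beside N2. OrbMol v2 (a neural network potential) provided both energies and geometries.

The forecaster worked blind, with the drawing, the type of step and a note on the start, and no number. It reasoned that twisting about C1-N2 broke the donation of the nitrogen lone pair into the carbonyl, and that a good donor like a pyrrolidine nitrogen made the resonance loss large, though the vinyl group competed a little for the carbonyl. It held that an isolated molecule gave the polar amide no extra support, which made the barrier somewhat lower. It judged that the pyrazolyl group on C6 added ground-state strain that helped the twist, but might hinder the passage if the vinyl group had to sweep past, and that the best saddle pointed the lone pair away from the crowded side. It reasoned that the start placed C6 beside the small O3 with the vinyl group facing C7, while the end pressed the vinyl group against C6, which put the end higher, and it mistakenly added that any weak attraction between pyrazole ring hydrogens and O3 also favoured the start, though that ring's only hydrogen is the N-H, remote from O3. At the saddle it pictured the nitrogen pyramidalising and the axis losing its partial double bond and lengthening.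

Now I turn to the calculation. OrbMol v2 was trained to match ωB97M-V in def2-TZVPD. The side of O3 is held by C6 in the first minimum and by C7 in the second minimum. Numbers mean gas-phase electronic energy, counted from the starting minimum, unless noted. I read a 20.1 kcal/mol barrier in electronic energy on this path. One initial conformer underlies the barrier. On the barrier in electronic energy the forecaster said 17.0 kcal/mol, which is 3.1 kcal/mol too low. Just one of the two ways over the top was computed. I also get a barrier of 19.7 kcal/mol in free energy (298 K, one atmosphere, low modes after Grimme). I note a barrier of 16.6 kcal/mol in electronic energy for the way back.

Next I compare the endpoints. The end lies 3.5 kcal/mol above the start in electronic energy. The forecast of 1.0 kcal/mol for end minus start in electronic energy turned out 2.5 kcal/mol too low. The free energy of the step at 298 K comes to 3.2 kcal/mol.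

Then I go through the geometry, atom by atom. At the transition state C1-N2 measures 1.42 Å; it is 1.36 Å in the first minimum and 1.35 Å in the second minimum. For the axis at the saddle point the forecast was 1.44 Å, 0.02 Å too long. The sum of the three bond angles at N2 is 357° in the first minimum, about 345° at the transition state and 360° in the second minimum. In the first minimum C1-O3 is 1.22 Å, at the saddle point 1.21 Å, in the second minimum 1.22 Å.

Now I follow the ring carbons around the carbonyl. The dihedral angle O3-C1-N2-C7 is about -160° in the first minimum, 74° at the saddle point and about 10° in the second minimum. The torsion angle O3-C1-N2-C6 reads -59° at the saddle point, against about 0° in the first minimum and about -165° in the second minimum. At the transition state C6 and C7 straddle the carbonyl plane and lean toward O3.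

One last look, at the vinyl end. C4-C1 turns as well on the way. At the transition state the tilt about C4-C1, counted from flat, comes to about 5°; it is about 10° in the first minimum and about 65° in the second minimum.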